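Two bonds have to be made in `CC[C:9]#[N+:4][CH2-:1].C[C:7]#[C:3]C(F)F>>CC[C:9]1=[N:4][CH2:1][C:7](C)=[C:3]1C(F)F`: C9-C3 and C1-C7. Nothing is drawn as breaking outright, but C3-C7 and N4-C9, triple bonds on the left, are drawn as double bonds on the right. We read the ends off the board: C1 is the methylene end of `[CH2-:1][N+:4]#[C:9]CC`, C9 carries the ethyl group, C7 carries the methyl group and C3 carries the difluoromethyl group. The drawn product `CCC1=NCC(C)=C1C(F)F` has a five-membered ring, with one nitrogen and four carbons.

As drawn, from left to right, this step is a 1,3-dipolar cycloaddition of a nitrile ylide to an alkyne.

The saddle point and the minima on both sides were optimised at B3LYP-D3(BJ)/def2-SVP in the gas phase; every other level on our list is a single point on those geometries. What is open we can put as questions. How high does the saddle point stand above the complex? What does a change of level do to that number? And what does it do to the reaction energy?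

Unless something else is named, an energy here is an electronic energy at B3LYP-D3(BJ)/def2-SVP in the gas phase and a barrier is counted from the complex of the two partners.

We take the shifts before the barriers. We draw one arrow per level, each starting from the geometry's own level, and we write the two levels that share a basis set next to each other. On the opening arrow, going from B3LYP-D3(BJ)/def2-SVP to B3LYP/6-31G(d)//B3LYP-D3(BJ)/def2-SVP, in electronic energy in the gas phase, moves the barrier, counted from the complex of the two partners, by 1.0 kcal/mol: the two values count as about the same. On the second, going from B3LYP-D3(BJ)/def2-SVP to M06-2X/6-31G(d)//B3LYP-D3(BJ)/def2-SVP, in electronic energy in the gas phase, moves the barrier, counted from the complex of the two partners, by 0.2 kcal/mol: the two values count as about the same. The third arrow ends at a level that keeps the basis set of the geometry: going from B3LYP-D3(BJ)/def2-SVP to PBE0-D3(BJ)/def2-SVP//B3LYP-D3(BJ)/def2-SVP, in electronic energy in the gas phase, lowers the barrier, counted from the complex of the two partners, by 1.3 kcal/mol. The fourth arrow closes the list: going from B3LYP-D3(BJ)/def2-SVP to ωB97M-V/def2-TZVP//B3LYP-D3(BJ)/def2-SVP, in electronic energy in the gas phase, moves the barrier, counted from the complex of the two partners, by 0.9 kcal/mol: the two values count as about the same.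

With those arrows in place, we write the barriers themselves, in the same order of levels, with the geometry's own level at the head of the row. How high, then, is the saddle point? On the geometries optimised at B3LYP-D3(BJ)/def2-SVP, the saddle point's and those of the minima on both sides, the barrier in electronic energy above the complex of the two partners in the gas phase comes to 8.6 kcal/mol at B3LYP-D3(BJ)/def2-SVP, 9.6 kcal/mol at B3LYP/6-31G(d), 8.4 kcal/mol at M06-2X/6-31G(d), 7.3 kcal/mol at PBE0-D3(BJ)/def2-SVP and 9.5 kcal/mol at ωB97M-V/def2-TZVP.

Now the reaction energies, in the same order of levels, starting from the geometry's own level. The row opens with a reaction energy of -88.7 kcal/mol at B3LYP-D3(BJ)/def2-SVP in the gas phase, in electronic energy, between the minima at the two ends of the path. Beside it we write a reaction energy of -88.1 kcal/mol at B3LYP/6-31G(d)//B3LYP-D3(BJ)/def2-SVP in the gas phase, in electronic energy, between the minima at the two ends of the path. Next comes a reaction energy of -95.8 kcal/mol at M06-2X/6-31G(d)//B3LYP-D3(BJ)/def2-SVP in the gas phase, in electronic energy, between the minima at the two ends of the path. Then we note a reaction energy of -99.7 kcal/mol at PBE0-D3(BJ)/def2-SVP//B3LYP-D3(BJ)/def2-SVP in the gas phase, in electronic energy, between the minima at the two ends of the path. The row closes with a reaction energy of -93.8 kcal/mol at ωB97M-V/def2-TZVP//B3LYP-D3(BJ)/def2-SVP in the gas phase, in electronic energy, between the minima at the two ends of the path.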